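What can you say about this barrier before anything is computed for this molecule? Start with the drawing, which costs nothing. The reactant is `CNC(C)(C)O`, and with its reacting atoms marked it reads `C[C:9](O)([NH:2][CH3:4])[CH3:6]`. Look at C9. It carries four substituents: an unlabelled methyl group, a hydroxyl group, the nitrogen N2 and the methyl carbon C6. N2 in turn carries one hydrogen and the carbon C4, and H4 is one of the hydrogens on C4.

Now look at the products, `C[C-:9](O)[NH+:2]=[CH2:4]` and `[CH4:6]`. What has left? Methane has, built from C6 and H4. So the C9-C6 bond breaks, the C4-H4 bond breaks, and the C6-H4 bond forms. Two bonds break and one forms in the same step, and you see it whole in `C[C:9](O)([NH:2][CH3:4])[CH3:6]>>C[C-:9](O)[NH+:2]=[CH2:4].[CH4:6]`. What stays is drawn with a positive formal charge on N2, a negative one on C9, and a double bond between N2 and C4.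

How high is the climb for this molecule itself? You need a convention for the energies, and here it is: the level is ωB97M-V/def2-TZVP//B3LYP-D3(BJ)/def2-SVP in the gas phase and the energies are given in electronic energy, unless something else is named; a barrier is counted from the minimum at the reactant end of the path. With that in hand, the calculation finds an 81.0 kcal/mol barrier in electronic energy above the minimum at the reactant end of the path at ωB97M-V/def2-TZVP//B3LYP-D3(BJ)/def2-SVP in the gas phase. And where does the path end? The same path yields a reaction energy of 51.3 kcal/mol in electronic energy between the minima at the two ends of the path at ωB97M-V/def2-TZVP//B3LYP-D3(BJ)/def2-SVP in the gas phase.

Now go back to the opening question and put this result aside. What does the molecule belong to?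

What makes these reactions one class: C6-H4 forms, C9-C6 and C4-H4 break, and C9-N2 changes its bond order; one reactant molecule; the RGD1 data set, computed anew at B3LYP-D3(BJ)/def2-SVP. Nothing else is shared by rule. The numbers of the class are counted over 43 of the reactions of this class from the RGD1 data set that we have computed anew, each with a path of our own that joins its two ends.

What is the anchor? It is a median barrier of the class of 83.9 kcal/mol in electronic energy above the minimum at the reactant end of the path. How wide is the spread around it? At one end stands a 10th-percentile barrier of the class of 74.2 kcal/mol. At the other end stands a 90th-percentile barrier of the class of 90.5 kcal/mol.

What does the card then say for our molecule? As for the barrier, the class card's estimate of 84.1 kcal/mol for the barrier in electronic energy above the minimum at the reactant end of the path at ωB97M-V/def2-TZVP//B3LYP-D3(BJ)/def2-SVP in the gas phase, made without this reaction, came out 3.1 kcal/mol too high. How far is such an estimate to be trusted? The test of the card against itself gives a mean absolute error of 5.2 kcal/mol for the card's own estimate of the barrier in electronic energy (the median of the other members), each member left out in turn. You can also count the close calls: for 28% of the members the left-out estimate lies within two kcal/mol of the calculated barrier.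

The lengths come last. Where do the three reacting bonds stand at the top of the path? The optimised saddle point has 1.46 Å for C6-H4 and 2.57 Å for C9-C6 and 1.37 Å for C4-H4 at the transition state. Take the new bond to hydrogen: the class card's estimate of 1.47 Å for C6-H4 at the transition state, made without this reaction, came out 0.01 Å too long. Take the carbon-carbon bond: the class card's estimate of 2.61 Å for C9-C6 at the transition state, made without this reaction, came out 0.04 Å too long. Take the old bond to hydrogen: the class card's estimate of 1.35 Å for C4-H4 at the transition state, made without this reaction, came out 0.02 Å too short. For the upper end of the spread, the card has a 90th-percentile C6-H4 length of 1.53 Å at the transition states of the class and a 90th-percentile C9-C6 length of 2.70 Å. One question on progress remains, and it needs a definition: by bond order is meant the Wiberg bond order in the IAO basis, at B3LYP-D3(BJ)/def2-SVP. Which of the two breaking bonds has come further? By that measure, C9-C6 is further along than C4-H4 at the transition state.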